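In the reaction `CC[C:9]#[N+:2][N-:5]C.[CH:3]#[CH:4]>>CC[c:9]1[n:2][n:5](C)[cH:4][cH:3]1`, an ethyl group sits on C9 and a methyl group on N5, while C3 and C4 each carry one hydrogen. The step drawn here, read from left to right, is a 1,3-dipolar cycloaddition of a nitrile imine to an alkyne. The reacting part of the nitrile imine is a chain of three atoms: C9 at one end, N2 in the middle and N5 at the other end. As drawn, C9 is joined to N2 by a triple bond, and N2 is joined to N5 by a single bond. N2 bears the formal positive charge and N5 the formal negative charge. N2 carries no substituent. The ethyl group is attached to C9 through its methylene carbon, so C9 has no hydrogen. The methyl group is the sole substituent on N5. The alkyne is acetylene, with C3 and C4 joined by a triple bond and no substituent beyond the two hydrogens. Its two carbons are equivalent as drawn, so the labels C3 and C4 serve to tell the two ends apart. Two bonds form between the two molecules. C9-C3 joins the carbon end of the nitrile imine to one alkyne carbon, and N5-C4 joins the nitrogen end to the other alkyne carbon. C9-N2 and C3-C4 each lose bond order from the triple bonds drawn on the left, and the two atoms of each pair stay bonded. No bond breaks. The product is a five-membered pyrazole ring, closed by the two new bonds, in which C9 still bears the ethyl group, N5 the methyl group, and C3 and C4 one hydrogen each. Counted from the separated molecules; in this class two molecules meet at the saddle point; all at B3LYP-D3(BJ)/def2-SVP in the gas phase, the geometries and harmonic frequencies too. Vibrations keep half a quantum each even at absolute zero: the zero-point energy; its change on the way to the saddle point goes into the barrier. 3.7 kcal/mol in electronic energy, 4.6 kcal/mol with zero-point energy: a correction of +0.9 kcal/mol. 108 reactions counted for the class: a median correction of +0.8 kcal/mol, four in five between +0.5 kcal/mol and +1.1 kcal/mol. What to try on a further reaction of the class: add 0.8 kcal/mol, allow a margin of 0.3 kcal/mol; at least four cases in five stayed inside that. For this reaction the sum is 4.5 kcal/mol, the computed barrier 4.6 kcal/mol: a gap of 0.1 kcal/mol, inside the margin.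

How often such an estimate holds was counted on some computed cases of the class; for further cases it may hold less often.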